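A: Rings first. In `O=C(NCC1[CH2:3][N:4]([CH2:2]1)[C:6](=[O:7])[c:5]1cccc[cH:1]1)c1c2c([nH]c1)c(ncc2OC)-n1cnc(C)n1` a pyrrole is fused to a pyridine. The pyridine carries a methoxy group and, through a ring nitrogen, a triazole with a methyl group. The pyrrole carries a carboxamide, and the amide nitrogen leads through a methylene group to the carbon of an azetidine ring opposite N4.

B: And the other end of the molecule?

A: N4 is bonded to the carbonyl carbon C6, and C6 is bonded to O7 and to C5 of a benzene ring. C1 is a ring neighbour of C5.

B: What turns here?

A: The motion is a turn about the carbon-nitrogen bond of a tertiary amide.

B: On that bond, C6 holds O7 and C5, while N4 holds the ring carbons C3 and C2, and these two are joined to each other only through the ring. Where do the figures come from?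

A: The origin of energies and coordinates is OrbMol v2 (a neural network potential).

B: Which ring carbon keeps company with the oxygen, and do the ends differ?

A: The side of O7 is held by C3 at the outset and by C2 at the finish. C3 and C2 are alike in the drawing, so any gap between the ends comes from the shape of the rest.

B: How does the turn run between them?

A: The torsion O7-C6-N4-C3 passes from about -20° at the outset to 50° at the top and to about 140° at the finish. The dihedral angle O7-C6-N4-C2 reads -52° at the top, against about -145° at the outset and about 15° at the finish. At the top C3 and C2 straddle the carbonyl plane and lean toward O7.

B: What reference stands behind those geometries?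

A: The potential imitates ωB97M-V with def2-TZVPD.

B: Does the bond stretch as it turns, and does the carbonyl respond?

A: At the outset C6-N4 is 1.36 Å, at the top 1.43 Å, at the finish 1.36 Å. C6-O7 goes from 1.22 Å at the outset to 1.21 Å at the top and to 1.22 Å at the finish.

B: Does N4 keep its shape?

A: The angle sum at N4 moves from 343° through about 320° at the top to 342°.

B: Is there another saddle to cross?

A: Only one of the two paths over the top was computed.

B: Does the benzene ring stay still on its bond to C6?

A: A turn about C6-C5 comes with the motion. At the outset the twist about C6-C5 (zero when flat) is about 30°, at the top about 0°, at the finish about 25°.

B: How do we read the energies?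

A: Barriers count from the starting form, in gas-phase electronic energy.

B: How do the ends compare?

A: The end lies at 0.1 kcal/mol against the start, which counts as level.

B: And what lies between them?

A: The turn crosses a barrier of 14.6 kcal/mol. The barrier comes from one initial conformer.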